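The forecaster thought first of how the two molecules in `COc1ccc([C:6]#[N+:3][O-:2])cc1.FC(F)(F)[C:8]#[CH:1]>>COc1ccc(-[c:6]2[n:3][o:2][cH:1][c:8]2C(F)(F)F)cc1` would line up. The step drawn here, read from left to right, is a 1,3-dipolar cycloaddition of a nitrile oxide to an alkyne. Partner A is `COc1ccc([C:6]#[N+:3][O-:2])cc1`, which bears O2, N3 and C6, and partner B is `[CH:1]#[C:8]C(F)(F)F`, which bears C1 and C8.

In the drawing, C6 carries the methoxy-bearing ring, C8 carries the trifluoromethyl group, and C1 carries a hydrogen. Two new bonds form, C6-C8 and O2-C1, so a five-membered ring closes.

The forecaster reasoned that the methoxy-bearing ring would push up the occupied orbitals of partner A. It reasoned that the trifluoromethyl group would make partner B a well matched acceptor, and that this should bring the barrier down. The forecaster reasoned, mistakenly, that C6 would offer the larger orbital lobe, which in the HOMO of a nitrile oxide is on the oxygen, and it took C8 for the better acceptor, though that is probably C1. On the forecaster's premises, C6-C8 should be the shorter of the two new bonds at the transition state, and O2-C1 should be the longer one. Both partners should still keep nearly their starting shapes at that point, and the forecaster concluded that the transition state would be early.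

A synthetic chemist would look at the geometry next. The optimised transition state has C6-C8 at 2.30 Å at the transition state. The forecast of 2.20 Å for C6-C8 came out 0.10 Å too short, which counts as a hit. The oxygen side of the forming ring shows O2-C1 at 2.19 Å. The forecast of 2.35 Å for O2-C1 came out 0.16 Å too long. The guess that C6-C8 would be the shorter of the two new bonds did not hold. In the finished ring, the same two contacts stand at C6-C8 at 1.44 Å at the product end of the path and O2-C1 at 1.33 Å.

Lengths alone give only part of the story, and bond orders fill in the rest. The charges are IAO charges and the bond orders are of Wiberg's kind, in the IAO basis, at B3LYP-D3(BJ)/def2-SVP. The saddle point carries C6-C8 with a bond order of 0.23 at the transition state and O2-C1 with a bond order of 0.24. The bonds already present in the partners appear there as N3-O2 with a bond order of 1.40, C6-N3 with a bond order of 2.12 and C8-C1 with a bond order of 2.58. The path runs in one stage. How far has the ring closure come at that point? The two forming bonds have made 19% of their change in bond order on average at the transition state, and the blind forecast that the transition state would be early holds: the saddle point is early.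

Charge is the next thing to check. Between the two molecules, partner A has given up 0.08 e of charge at the transition state, and partner B has taken up 0.08 e of charge at the transition state. The oxygen O2 goes from a charge of -0.39 e on O2 at the reactant end of the path to a charge of -0.30 e on O2 at the transition state.

For the energies that come next, here the level is B3LYP-D3(BJ)/def2-TZVP//B3LYP-D3(BJ)/def2-SVP in the gas phase, energies are told in enthalpy and a barrier is measured from the complex of the two partners, save where something else is named. The frontier orbitals of the two molecules include the HOMO of partner A at -6.0 eV at B3LYP-D3(BJ)/def2-SVP and the LUMO of partner B at -0.3 eV at B3LYP-D3(BJ)/def2-SVP. The gap from the HOMO of partner B to the LUMO of partner A at B3LYP-D3(BJ)/def2-SVP, 7.7 eV, is larger than the gap from the HOMO of partner A to the LUMO of partner B at B3LYP-D3(BJ)/def2-SVP, 5.7 eV.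

Getting both molecules into shape has a price, and the electronic distortion energy of partner B at B3LYP-D3(BJ)/def2-SVP in the gas phase, 7.3 kcal/mol, is smaller than that of partner A, 15.8 kcal/mol. The 15.8 kcal/mol of electronic energy to distort partner A, the 7.3 kcal/mol of electronic energy to distort partner B and the electronic interaction energy of -16.8 kcal/mol between them add up to the barrier of 6.3 kcal/mol in electronic energy above the separated molecules at B3LYP-D3(BJ)/def2-SVP in the gas phase.

The step as a whole comes to a reaction energy of -70.8 kcal/mol between the minima at the two ends of the path, in enthalpy at B3LYP-D3(BJ)/def2-TZVP//B3LYP-D3(BJ)/def2-SVP in the gas phase. What a chemist planning this ring closure wants is the climb itself, and the calculation gives a barrier that comes to 14.2 kcal/mol above the complex of the two partners, in enthalpy at B3LYP-D3(BJ)/def2-TZVP//B3LYP-D3(BJ)/def2-SVP in the gas phase. The blind forecast of 9.5 kcal/mol for the barrier in enthalpy above the complex of the two partners at B3LYP-D3(BJ)/def2-TZVP//B3LYP-D3(BJ)/def2-SVP in the gas phase came out 4.7 kcal/mol too low. For steps of this kind the more reliable ωB97M-V/def2-TZVP puts the reaction energy about 10 kcal/mol lower than B3LYP-D3(BJ)/def2-TZVP does, which would make it about -81 kcal/mol in enthalpy for this step.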